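The bonds to be made and broken stand in the reaction as drawn: `C/[N+:8]([O-:5])=[CH:1]/C1CC1.C[C:6]#[C:7]Br>>C[N:8]1[O:5][C:6](C)=[C:7](Br)[C@H:1]1C1CC1`. As drawn, from left to right, this step is a 1,3-dipolar cycloaddition of a nitrone to an alkyne. Two new bonds have to be made, C1-C7 and O5-C6, and the remaining changes are changes of bond order between atoms that stay joined: none breaks. The nitrone `C/[N+:8]([O-:5])=[CH:1]/C1CC1` brings three reacting atoms in a chain, C1, N8 and O5. C1 carries one hydrogen and a cyclopropyl group, and a double bond joins it to N8. N8 carries a methyl group and the formal positive charge. O5 is bonded to N8 alone and carries the formal negative charge. The alkyne `C[C:6]#[C:7]Br` brings two reacting atoms, C6 and C7, joined by a triple bond. C6 carries a methyl group and C7 a bromine atom. Each end of the nitrone chain must bond to one end of the alkyne, and the drawn reaction fixes which: C1 bonds to C7, the carbon with the bromine atom, and O5 bonds to C6, the carbon with the methyl group. In the same step C1-N8 drops to a single bond and C7-C6 drops to a double bond. N8-O5 is drawn as a single bond on both sides of the arrow. The product `C[N:8]1[O:5][C:6](C)=[C:7](Br)[C@H:1]1C1CC1` holds a new ring, closed through C1, C7, C6, O5 and N8, and shows no formal charges. C1 now bears its hydrogen, its cyclopropyl group, N8 and C7, and it is the one stereocentre drawn. The ring double bond carries the bromine atom at C7 and the methyl group at C6. Counted from the separated molecules; in this class two molecules meet at the saddle point; all at B3LYP-D3(BJ)/def2-SVP, geometries and harmonic frequencies too, as ideal gases at 298.15 K and 1 atm each. A Gibbs free energy of activation adds to the electronic barrier the changes in zero-point energy, thermal enthalpy and, times minus the temperature, entropy. 7.4 kcal/mol in electronic energy, 20.7 kcal/mol in free energy: a correction of +13.3 kcal/mol. The entropy term alone comes to +12.8 kcal/mol: at the saddle point two molecules move as one unit, and free motion has turned into vibration. Over 201 counted reactions of the class: a median of +13.1 kcal/mol, +12.0 kcal/mol to +14.2 kcal/mol for four in five; here it lies inside that range. For a further reaction of the class: its electronic barrier plus 13.1 kcal/mol, margin 1.1 kcal/mol: enough in at least four of five counted reactions. Here: 7.4 kcal/mol plus 13.1 kcal/mol makes 20.5 kcal/mol, against 20.7 kcal/mol computed: 0.2 kcal/mol apart, inside the margin.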